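`C[N:6]1[C:4](=[O:3])[C:5](=O)[C:2](Cl)=[C:7]1c1cccc(Cl)c1>>C/[N:6]=[C:7](\c1cccc(Cl)c1)[C:2](Cl)=[C:5]=O.[C-:4]#[O+:3]`

`C[N:6]1[C:4](=[O:3])[C:5](=O)[C:2](Cl)=[C:7]1c1c(F)c(F)c(F)c(F)c1F>>C/[N:6]=[C:7](\c1c(F)c(F)c(F)c(F)c1F)[C:2](Cl)=[C:5]=O.[C-:4]#[O+:3]`

Each of the two reactions drawn here, read from left to right, is a loss of carbon monoxide from a pyrrole-2,3-dione to an imidoylketene.

In the 3-chlorophenyl member and the pentafluorophenyl member alike, the core is the same: a five-membered ring of one nitrogen and four carbons. Going round it, N6 carries a methyl group and is bonded to C4, a carbonyl carbon with O3 on it. C4 is bonded to C5, the other carbonyl carbon. C5 is bonded to C2, which carries a chlorine, C2 is double-bonded to C7, and C7 is bonded back to N6.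

Two bonds break, N6-C4 and C4-C5, and the drawing shows no new bond between atoms that start apart. C4 keeps O3 and comes off as carbon monoxide, one of the two products. In the carbon monoxide, C4-O3 rises to a triple bond; in the opened chain, N6-C7 rises to a double bond, C2-C7 drops to a single bond, and C5-C2 rises to a double bond. The other product is therefore the ketene: the methyl group on N6, then C7, then C2 with its chlorine, and C5 at the end with its oxygen.

The one group that differs is the aryl ring on C7. The 3-chlorophenyl member has a phenyl ring with one chlorine at a meta position; the pentafluorophenyl member has fluorine on all five free ring carbons. C7 is in neither broken bond, but it is bonded directly to N6, the atom that loses C4, and both of its ring bonds change order. The aryl group stays on C7 in the product.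

Either member's barrier starts from the reactant at its lowest located minimum; no lower barrier is named where the two lie within 1.0 kcal/mol; the level and the medium stay the same throughout: B3LYP-D3(BJ)/def2-SVP, in the gas phase; one set of geometries, from B3LYP-D3(BJ)/def2-SVP, serves both kinds of energy, and the harmonic frequencies come from there too; for the free energies every molecule counts as an ideal gas at 1 atm and 298.15 K.

For the 3-chlorophenyl member the barrier in electronic energy is 50.4 kcal/mol, for the pentafluorophenyl member it is 48.2 kcal/mol, a gap of 2.2 kcal/mol with the pentafluorophenyl member as the lower.

The 3-chlorophenyl member comes to a barrier of 45.1 kcal/mol in free energy, the pentafluorophenyl member to one of 43.1 kcal/mol; the gap is 2.0 kcal/mol, and the lower barrier is the pentafluorophenyl member's.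

Going from electronic energy to free energy, the barrier of the 3-chlorophenyl member moves by -5.3 kcal/mol, that of the pentafluorophenyl member by -5.1 kcal/mol; with its sign, as the pentafluorophenyl member's barrier less the 3-chlorophenyl member's, the gap reads -2.2 kcal/mol and then -2.0 kcal/mol: a move of 0.2 kcal/mol.

With 218 pairs of 155 reactions of this class counted, the median size of a barrier's move is 4.6 kcal/mol, that of a gap's move 0.3 kcal/mol; 0.7 kcal/mol or less is the move of eight gaps in ten; counted over the 152 pairs whose gap is called in electronic energy: the same order in free energy in 146, the other order in none, too close to call in 6; the count takes in this pair too.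

As for a further pair of this class, the gap in electronic energy carries over to free energy as it is, within 0.7 kcal/mol in eight cases of ten; against a gap's 0.3 kcal/mol, a barrier's own median move is 4.6 kcal/mol: twice as much or more; how true the harmonic treatment is lies outside these numbers.

This pair's own move of the gap, 0.2 kcal/mol, lies within the 0.7 kcal/mol that covers eight cases of ten; the pentafluorophenyl member has the lower barrier in electronic energy and in free energy alike: the order holds.

How often such an estimate holds was counted on some computed cases of the class; for further cases it may hold less often.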